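I start from the drawing. The ring partner is `C[C:9]1=[N+:3]([O-:5])CCC1`. C9 carries a methyl group and is double-bonded to N3. N3 carries the formal positive charge, and O5 on it the formal negative one. Three methylene groups link N3 back to C9. The other partner in the methyl member is `C/[CH:1]=[CH:7]/C`, with a methyl group on C1 and another on C7. In the formyl member it is `C/[CH:7]=[CH:1]/C=O`, with the formyl group on C1 and the methyl group still on C7. The whole step as drawn for the methyl member is `C[C:9]1=[N+:3]([O-:5])CCC1.C/[CH:1]=[CH:7]/C>>C[C@:9]12CCC[N:3]1[O:5][C@H:7](C)[C@H:1]2C`. I read off two new bonds: C9-C1 forms and O5-C7 forms. C9-N3 drops to a single bond, and C1-C7 drops to a single bond. The one change sits directly on C1, an atom that takes part in a new bond.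

What should that change do? The forecaster reasoned that the ring partner would donate into the empty orbital of the alkene. The forecaster reasoned that a formyl group should lower that orbital. It reasoned that a methyl group would raise it, and that it would add no electronic compensation. The forecaster concluded that the formyl member would have the lower barrier. The forecaster inferred a definite figure for that gap.

Now the energies. What follows is electronic energy at ωB97M-V/def2-TZVP on geometries from B3LYP-D3(BJ)/def2-SVP in the gas phase, with each barrier counted from the separated molecules, wherever nothing else is named. The blind forecast that the formyl member would have the lower barrier holds: the barrier in electronic energy above the separated molecules at ωB97M-V/def2-TZVP//B3LYP-D3(BJ)/def2-SVP in the gas phase for the methyl member, 16.9 kcal/mol, is higher than that for the formyl member, 5.4 kcal/mol. On the size of the gap, the blind forecast of 5.0 kcal/mol for the gap by which the formyl member would lie below the other, both barriers taken in electronic energy above the separated molecules at ωB97M-V/def2-TZVP//B3LYP-D3(BJ)/def2-SVP in the gas phase, came out 6.5 kcal/mol too small. Straight from one member to the other, the barrier in electronic energy above the separated molecules at ωB97M-V/def2-TZVP//B3LYP-D3(BJ)/def2-SVP in the gas phase of the formyl member lies 11.5 kcal/mol below that of the methyl member.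

Now I open the two transition states. By bond order is meant the Wiberg bond order in the IAO basis, by charge the IAO charge, at B3LYP-D3(BJ)/def2-SVP. The formyl member's transition state is endo. The group sits on C1. I ask about C9-C1 now. C9-C1 at the transition state of the methyl member, 2.19 Å, is shorter than that bond at the transition state of the formyl member, 2.30 Å. I take the other new bond now, O5-C7. O5-C7 at the transition state of the methyl member, 2.05 Å, is longer than that bond at the transition state of the formyl member, 1.81 Å. How evenly do the bonds change in the methyl member? C9-C1 and O5-C7 are about equally far along at the transition state of the methyl member. I move to the path as a whole. The transition state is central in both members.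

I turn to the charges, starting with the carbon that carries the group. The charge on C1 at the transition state of the methyl member, -0.19 e, is more positive than that at the transition state of the formyl member, -0.28 e. The partner carbon of the old double bond is next. The charge on C7 at the transition state of the methyl member, -0.05 e, is more negative than that at the transition state of the formyl member, 0.02 e. Then the two atoms of the ring partner, one at a time. The charge on C9 at the transition state of the formyl member, 0.16 e, is more positive than that at the transition state of the methyl member, 0.11 e. The charge on O5 at the transition state of the methyl member, -0.43 e, is more negative than that at the transition state of the formyl member, -0.39 e.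

I want the end of the step as well. The reaction energy in electronic energy between the separate, relaxed molecules of the two sides at ωB97M-V/def2-TZVP//B3LYP-D3(BJ)/def2-SVP in the gas phase for the formyl member, -26.1 kcal/mol, is higher than that for the methyl member, -30.2 kcal/mol. One question remains for me. Does the barrier go along with the C9-C1 distance at the transition state here? In this pair the lower barrier in electronic energy above the separated molecules at ωB97M-V/def2-TZVP//B3LYP-D3(BJ)/def2-SVP in the gas phase goes with the longer C9-C1 distance at the transition state.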